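`COC[C@@H]1C[C@H:7]2[C:3](=O)[O:1][C@@H:2]1[CH:6]=[CH:4]2`

Two bonds have to break, C7-C3 and C2-O1, in this reaction: `COC[C@@H]1C[C@H:7]2[C:3](=O)[O:1][C@@H:2]1[CH:6]=[CH:4]2>>O=[C:3]=[O:1].COC[C@@H]1C[CH:7]=[CH:4][CH:6]=[CH:2]1`. As drawn, from left to right, this step is a retro-Diels-Alder loss of carbon dioxide from the bicyclic adduct of a 2-pyrone and an alkene. The starting material, `COC[C@@H]1C[C@@H:7]2[CH:4]=[CH:6][C@H:2]1[O:1][C:3]2=O`, is a bridged ring ester: C7 and C2 are the bridgeheads, and three two-atom bridges join them. One bridge is the ester link, C3 and O1, with C3 carrying the carbonyl oxygen and O1 bonded to C2. The second is the double bond between C4 and C6, with C4 on C7 and C6 on C2. The third is a methylene carbon on C7 and, on C2, the ring carbon that carries the methoxymethyl group. C7, C2, C4 and C6 each carry one hydrogen. The product side holds two separate molecules. One is carbon dioxide, `O=[C:3]=[O:1]`, built from C3, O1 and the carbonyl oxygen, and O1-C3 rises to a double bond. The other is `COC[C@H]1[CH:2]=[CH:6][CH:4]=[CH:7]C1`, a six-membered carbon ring with two double bonds in conjugation and the methoxymethyl group on one ring carbon. In this ring, C7-C4 and C6-C2 each rise to a double bond, and C4-C6 drops to a single bond. No atom pair is bonded on the product side that was unbonded in the starting material. All energies are electronic energies in the gas phase; a reaction energy is the difference between the separate, relaxed molecules of the two sides; both levels are run on one set of geometries, from B3LYP-D3(BJ)/def2-SVP. For this step the calculation gives a reaction energy of -2.7 kcal/mol at B3LYP-D3(BJ)/def2-SVP and of -8.7 kcal/mol at B3LYP-D3(BJ)/def2-TZVP: a shift of -6.0 kcal/mol. Among the 384 steps counted for this class, the shift has its median at -6.7 kcal/mol; -7.5 kcal/mol to -6.2 kcal/mol holds eight of ten; this step is among those counted and lies over that span. For a further step of this class, take 6.7 kcal/mol off its reaction energy at B3LYP-D3(BJ)/def2-SVP to estimate the one at B3LYP-D3(BJ)/def2-TZVP, allowing 0.8 kcal/mol (how far that span reaches from its median); what the margin covers is the shift's spread among the counted steps, not the error of either level. For this step the rule yields -2.7 kcal/mol less 6.7 kcal/mol, that is -9.4 kcal/mol; the value computed at B3LYP-D3(BJ)/def2-TZVP is -8.7 kcal/mol; the difference, 0.7 kcal/mol, is inside the margin; a step beyond the span's end nearer the median can still lie inside the margin, which is the span's longer side.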